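What I look at first is who sits on which atom: `O=[C:9]([N:7]=[N+:3]=[N-:8])[C:1]1(c2cccc(Cl)c2)CC1>>[N:8]#[N:3].O=[C:9]=[N:7][C:1]1(c2cccc(Cl)c2)CC1`. On the left, C9 is a carbonyl carbon with three neighbours: its oxygen, N7 and C1. N7 is the inner end of the azide chain, which runs on through N3 to N8. C1 is a member of a ring of three carbons, and it also carries a benzene ring with one chlorine, meta to the point of attachment. The three-carbon ring and the benzene ring both stay on C1 from one side of the drawing to the other.

Now compare the two sides. C1-C9 breaks and C1-N7 forms, so the carbon with its two rings has changed partners, from the carbonyl carbon to the nitrogen. N7-N3 breaks as well, and N3 and N8 leave as a nitrogen molecule, with N3-N8 rising from a double to a triple bond. C9-N7 rises to a double bond, which leaves C9 with double bonds to both oxygen and nitrogen. The step drawn here, read from left to right, is a Curtius rearrangement.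

The saddle point and the minima on both sides were optimised at B3LYP-D3(BJ)/def2-SVP, and each other level here is a single point on those structures. As a chemist planning a reaction, I have two plain questions. How high is the climb from the reactant to this saddle point? And how far apart do the figures for that climb stand from one level to the next?

For the energies, unless something else is named, an energy here is an electronic energy at B3LYP-D3(BJ)/def2-SVP in the gas phase, and a barrier is counted from the reactant at its lowest located minimum. Two of the other levels share one functional and differ in basis set. Going from B3LYP-D3(BJ)/def2-SVP to M06-2X/6-311+G(d,p)//B3LYP-D3(BJ)/def2-SVP, in electronic energy in the gas phase, lowers the barrier, counted from the reactant at its lowest located minimum, by 5.3 kcal/mol. Going from B3LYP-D3(BJ)/def2-SVP to M06-2X/def2-TZVP//B3LYP-D3(BJ)/def2-SVP, in electronic energy in the gas phase, lowers the barrier, counted from the reactant at its lowest located minimum, by 3.9 kcal/mol.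

The remaining two levels use other functionals: one keeps the basis set of the geometry's own level, and the other does not. Going from B3LYP-D3(BJ)/def2-SVP to PBE0-D3(BJ)/def2-SVP//B3LYP-D3(BJ)/def2-SVP, in electronic energy in the gas phase, raises the barrier, counted from the reactant at its lowest located minimum, by 5.1 kcal/mol. Going from B3LYP-D3(BJ)/def2-SVP to ωB97X-D/def2-TZVP//B3LYP-D3(BJ)/def2-SVP, in electronic energy in the gas phase, lowers the barrier, counted from the reactant at its lowest located minimum, by 2.8 kcal/mol.

What, then, is the height of the climb at each level? Keeping the structures of the saddle point and of the minima on both sides as B3LYP-D3(BJ)/def2-SVP gave them, the barrier in electronic energy above the reactant at its lowest located minimum in the gas phase is 38.3 kcal/mol at B3LYP-D3(BJ)/def2-SVP, 33.0 kcal/mol at M06-2X/6-311+G(d,p), 34.4 kcal/mol at M06-2X/def2-TZVP, 43.4 kcal/mol at PBE0-D3(BJ)/def2-SVP and 35.5 kcal/mol at ωB97X-D/def2-TZVP.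

The right side of the drawing holds two separate molecules, the nitrogen and the carbon framework with its new chain of oxygen, C9 and N7. What energy lies between that side and the reactant? The calculation arrives at a reaction energy of -40.8 kcal/mol in electronic energy between the separate, relaxed molecules of the two sides at B3LYP-D3(BJ)/def2-SVP in the gas phase. Beside it stand a reaction energy of -49.9 kcal/mol in electronic energy between the separate, relaxed molecules of the two sides at M06-2X/6-311+G(d,p)//B3LYP-D3(BJ)/def2-SVP in the gas phase and a reaction energy of -49.2 kcal/mol in electronic energy between the separate, relaxed molecules of the two sides at M06-2X/def2-TZVP//B3LYP-D3(BJ)/def2-SVP in the gas phase. Then come a reaction energy of -36.4 kcal/mol in electronic energy between the separate, relaxed molecules of the two sides at PBE0-D3(BJ)/def2-SVP//B3LYP-D3(BJ)/def2-SVP in the gas phase and a reaction energy of -47.8 kcal/mol in electronic energy between the separate, relaxed molecules of the two sides at ωB97X-D/def2-TZVP//B3LYP-D3(BJ)/def2-SVP in the gas phase.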